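`N/[N:8]=[C:6](N)\[C:4](N)=[CH:1]\O`

One bond has to be made: C1-N8 forms. Nothing is broken outright; the rest is a reshuffling of what lies between those two atoms. C4-C1 drops to a single bond, C6-C4 rises to a double bond, and C6-N8 drops to a single bond. The open chain `N/[N:8]=[C:6](N)\[C:4](N)=[CH:1]\O` thereby becomes the ring compound `N[N:8]1[C@H:1](O)[C:4](N)=[C:6]1N`. C1 carries the hydroxyl group, C4 and C6 each carry an amino group, and N8 carries the terminal amino nitrogen. At the saddle point the reacting atoms C1, C4, C6 and N8 form a ring of four atoms.

What has to be known before any height is quoted? The convention. In what follows, energies are given in electronic energy at B3LYP-D3(BJ)/def2-SVP in the gas phase, unless something else is named, and a barrier is counted from the minimum at the reactant end of the path. The saddle point and the minima on both sides of it were optimised at that level, and every other level named below is a single point on those structures.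

How high is the climb where the geometries were found? The calculation gives a 55.7 kcal/mol barrier in electronic energy above the minimum at the reactant end of the path at B3LYP-D3(BJ)/def2-SVP in the gas phase. Where does the path end? It ends with a reaction energy of 26.4 kcal/mol in electronic energy between the minima at the two ends of the path at B3LYP-D3(BJ)/def2-SVP in the gas phase.

A sceptic now asks how firmly such a number is tied to its level. What remains when the dispersion term is taken away? The calculation then gives a 55.6 kcal/mol barrier in electronic energy above the minimum at the reactant end of the path at B3LYP/def2-SVP//B3LYP-D3(BJ)/def2-SVP in the gas phase. On that term itself: at B3LYP-D3(BJ)/def2-SVP, in electronic energy, the D3(BJ) dispersion term moves the barrier, counted from the minimum at the reactant end of the path, by 0.1 kcal/mol, which counts as about the same. The end of the path then comes with a reaction energy of 25.6 kcal/mol in electronic energy between the minima at the two ends of the path at B3LYP/def2-SVP//B3LYP-D3(BJ)/def2-SVP in the gas phase.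

What does the next level in the series say of the same saddle point? It yields a 55.5 kcal/mol barrier in electronic energy above the minimum at the reactant end of the path at M06-2X/def2-TZVP//B3LYP-D3(BJ)/def2-SVP in the gas phase. As for the shift, going from B3LYP-D3(BJ)/def2-SVP to M06-2X/def2-TZVP//B3LYP-D3(BJ)/def2-SVP, in electronic energy in the gas phase, moves the barrier, counted from the minimum at the reactant end of the path, by 0.2 kcal/mol, which counts as about the same. For the two ends of the path this level yields a reaction energy of 21.9 kcal/mol in electronic energy between the minima at the two ends of the path at M06-2X/def2-TZVP//B3LYP-D3(BJ)/def2-SVP in the gas phase.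

One level is still to be asked. Its answer for the climb is a 53.6 kcal/mol barrier in electronic energy above the minimum at the reactant end of the path at ωB97M-V/def2-TZVP//B3LYP-D3(BJ)/def2-SVP in the gas phase. For the ends of the path it gives a reaction energy of 20.7 kcal/mol in electronic energy between the minima at the two ends of the path at ωB97M-V/def2-TZVP//B3LYP-D3(BJ)/def2-SVP in the gas phase. How does that climb stand against the starting level? Here, going from B3LYP-D3(BJ)/def2-SVP to ωB97M-V/def2-TZVP//B3LYP-D3(BJ)/def2-SVP, in electronic energy in the gas phase, lowers the barrier, counted from the minimum at the reactant end of the path, by 2.1 kcal/mol.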